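Student: How high is the barrier of this step, when several numbers can all be called the barrier?

Tutor: Let us begin with what is drawn, `CCO[C@H:8]1[CH:1]=[C:2](OC)[C:9]1=O>>CCO/[CH:8]=[CH:1]\[C:2](OC)=[C:9]=O`. The molecule on the left holds a four-membered ring. C8 carries an ethoxy group and a hydrogen, C1 a hydrogen, C2 a methoxy group, and C9 the carbonyl oxygen. Going to the right, C9-C8 breaks, C9-C2 rises to a double bond, C1-C8 rises to a double bond, and C2-C1 drops to a single bond. The step drawn here, read from left to right, is an electrocyclic ring opening of a cyclobutenone to a vinylketene.

So what do we have to ask? How high does the saddle point stand above the ring? Does that height move when the kind of energy changes? And what becomes of it when the geometries stay and the level changes?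

What follows is electronic energy at ωB97M-V/def2-TZVP on geometries from B3LYP-D3(BJ)/def2-SVP in the gas phase wherever nothing else is named, with each barrier counted from the minimum at the reactant end of the path. For this ring the calculation finds a barrier of 40.8 kcal/mol in electronic energy above the minimum at the reactant end of the path at ωB97M-V/def2-TZVP//B3LYP-D3(BJ)/def2-SVP in the gas phase.

Now take the kinds of energy one at a time. Zero-point energy is the vibrational energy that a molecule retains even in its vibrational ground state. Counting it in, the step shows a barrier of 38.9 kcal/mol in electronic energy with zero-point energy above the minimum at the reactant end of the path at ωB97M-V/def2-TZVP//B3LYP-D3(BJ)/def2-SVP in the gas phase. Enthalpy comes next, with a barrier of 39.0 kcal/mol in enthalpy above the minimum at the reactant end of the path at ωB97M-V/def2-TZVP//B3LYP-D3(BJ)/def2-SVP in the gas phase. With harmonic vibrations, the free energy gives a barrier of 39.1 kcal/mol in free energy (harmonic, 1 atm) above the minimum at the reactant end of the path at ωB97M-V/def2-TZVP//B3LYP-D3(BJ)/def2-SVP in the gas phase. Changing the standard state brings a barrier of 39.1 kcal/mol in free energy (harmonic, 1 M) above the minimum at the reactant end of the path at ωB97M-V/def2-TZVP//B3LYP-D3(BJ)/def2-SVP in the gas phase. A separate treatment of the low modes brings a barrier of 38.9 kcal/mol in free energy (low modes after Grimme, 1 atm) above the minimum at the reactant end of the path at ωB97M-V/def2-TZVP//B3LYP-D3(BJ)/def2-SVP in the gas phase. With that treatment and the other standard state, the step has a barrier of 38.9 kcal/mol in free energy (low modes after Grimme, 1 M) above the minimum at the reactant end of the path at ωB97M-V/def2-TZVP//B3LYP-D3(BJ)/def2-SVP in the gas phase.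

Now keep the geometries and change the level. On the geometries optimised at B3LYP-D3(BJ)/def2-SVP, the saddle point's and those of the minima on both sides, the barrier in electronic energy above the minimum at the reactant end of the path in the gas phase comes to 35.0 kcal/mol at B3LYP-D3(BJ)/def2-SVP, 40.8 kcal/mol at M06-2X/6-31G(d), 38.8 kcal/mol at PBE0-D3(BJ)/def2-SVP, 38.1 kcal/mol at PBE0-D3(BJ)/def2-TZVP and 40.8 kcal/mol at ωB97M-V/def2-TZVP. Set against the geometry's own level, going from B3LYP-D3(BJ)/def2-SVP to M06-2X/6-31G(d)//B3LYP-D3(BJ)/def2-SVP, in electronic energy in the gas phase, raises the barrier, counted from the minimum at the reactant end of the path, by 5.8 kcal/mol. Going from B3LYP-D3(BJ)/def2-SVP to PBE0-D3(BJ)/def2-SVP//B3LYP-D3(BJ)/def2-SVP, in electronic energy in the gas phase, raises the barrier, counted from the minimum at the reactant end of the path, by 3.7 kcal/mol. Going from B3LYP-D3(BJ)/def2-SVP to PBE0-D3(BJ)/def2-TZVP//B3LYP-D3(BJ)/def2-SVP, in electronic energy in the gas phase, raises the barrier, counted from the minimum at the reactant end of the path, by 3.1 kcal/mol.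

Where does the step lead? The path shows a reaction energy in electronic energy between the minima at the two ends of the path at B3LYP-D3(BJ)/def2-SVP in the gas phase that comes to 10.4 kcal/mol. It shows a reaction energy in electronic energy between the minima at the two ends of the path at ωB97M-V/def2-TZVP//B3LYP-D3(BJ)/def2-SVP in the gas phase that comes to 13.5 kcal/mol.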